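`[CH2:1]=[S+:9][O-:8].C/[CH:5]=[CH:3]\C(F)(F)F`

The ring of atoms in which the bonds change at the transition state has five members, C1, C5, C3, O8 and S9, and it belongs to the reaction `[CH2:1]=[S+:9][O-:8].C/[CH:5]=[CH:3]\C(F)(F)F>>C[C@H:5]1[CH2:1][S:9][O:8][C@H:3]1C(F)(F)F`. Three of these atoms come from `[CH2:1]=[S+:9][O-:8]`, where the methylene carbon C1 is doubly bonded to S9 and S9 carries O8; as drawn, S9 bears a formal positive charge and O8 a formal negative one. The other two come from `C/[CH:5]=[CH:3]\C(F)(F)F`, whose double bond joins C5, which bears a methyl group, to C3, which bears a trifluoromethyl group, with these two groups drawn cis. The ends of the three-atom unit are C1 and O8, and the ends of the two-atom unit are C5 and C3. Each end of the one has to meet an end of the other, and the product settles which: `C[C@H:5]1[CH2:1][S:9][O:8][C@H:3]1C(F)(F)F` has C1 attached to C5 and O8 attached to C3. Read round that product, the ring runs from C5 through C1, S9, O8 and C3 back to C5, five atoms as drawn, with the methyl group on C5 and the trifluoromethyl group on C3. Both of these carbons are drawn as stereocentres in the product. The formal charges of the reactant are gone there, and S9-O8 is drawn as a single bond on both sides of the arrow. Counting what is drawn, C1-C5 and O8-C3 are new bonds, and C1-S9 and C5-C3 each drop to a single bond, all in the same step. This transition state is of the endo kind. How high does this saddle point stand?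

Energies are electronic, at B3LYP-D3(BJ)/def2-SVP; the barrier is counted from the complex of the two partners; each number in a solvent rests on single points at the gas-phase geometries and is set against the gas phase; 0.5 kcal/mol or less counts as about the same. For this step the calculation finds a barrier of 15.5 kcal/mol in the gas phase. In the conductor-like model acetonitrile raises the barrier by 0.4 kcal/mol and toluene raises it by 0.3 kcal/mol: both count as about the same as in the gas phase. In SMD acetonitrile lowers the barrier by 0.5 kcal/mol and toluene lowers it by 0.4 kcal/mol: both count as about the same as in the gas phase. Between the conductor-like model and SMD the barrier differs most for acetonitrile: by 0.9 kcal/mol, SMD's being the lower. The charges are IAO charges. The labelled atoms are the methylene carbon C1, the sulfur S9, the oxygen O8 and the two alkene carbons C5 and C3; at them C1-C5 and O8-C3 form, and C1-S9 and C5-C3 drop to single bonds. At the transition state the labelled atoms bear 0.48 e less charge, signs aside, than at the reactant end of the path. In every 100 steps computed alike whose labelled atoms bear over 0.10 e less charge, signs aside, at the transition state, acetonitrile in the conductor-like model lowers the barrier in 31, raises it in 34 and leaves it about the same in 35: this step belongs to the 35 with about the same barrier; in SMD acetonitrile leaves this step's barrier about the same. The def2-SVP basis is too small for the bonds of oxidised sulfur. With the geometries unchanged, a better level, ωB97M-V/def2-TZVP, gives this step a gas-phase barrier of 24.9 kcal/mol.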